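`C[C:1](C)=[CH:3]O.N[CH:8]=[O:5]`

Look at the two molecules with me and start where the forecaster started. The forecaster thought that two double bonds closing a small ring in one step could not engage both pi systems evenly. It reasoned that one new bond would be more developed than the other, and that charge separation would build up on the way.

Which bond would be the more developed one? The forecaster argued that the hydroxyl group on C3 should push electron density through the double bond onto C1, so C1 would be the nucleophilic end. The forecaster judged C8 to be the electrophilic site, and it thought that the amino group would blunt that electrophilicity. The carbon-carbon contact was therefore expected to be the tighter one at the saddle point, while the carbon-oxygen contact was expected to be noticeably longer. The forecaster pictured C3 with a developing positive charge that the hydroxyl group would stabilise, reaching toward O5.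

How high would the climb be? The forecaster reasoned that a weak electrophile, a small ring in the making and charge separation with no solvent to help should make the barrier high. With one bond made to a good extent and the other still open, the forecaster concluded that the transition state would be central.

Now the structures themselves. You need names first: partner A is `C[C:1](C)=[CH:3]O`, which bears C1 and C3, and partner B is `N[CH:8]=[O:5]`, which bears O5 and C8. The drawn reaction is `C[C:1](C)=[CH:3]O.N[CH:8]=[O:5]>>C[C:1]1(C)[C@@H:8](N)[O:5][C@@H:3]1O`. C1-C8 forms and C3-O5 forms, and the product `CC1(C)[C@@H](N)O[C@@H]1O` is a ring of four atoms, three carbons and one oxygen. At the saddle point the reacting atoms form a ring of four atoms as well.

Where do the two new contacts stand there? The optimised saddle point has C1-C8 at 1.91 Å at the transition state. The forecast of 2.05 Å for C1-C8 is 0.14 Å longer than the calculated value and counts as a hit. For reference, the finished ring shows C1-C8 at 1.57 Å at the product end of the path. Turn to the other contact, and you find C3-O5 at 2.05 Å at the transition state. On that distance, the forecast of 2.35 Å for C3-O5 is 0.30 Å longer than the calculated value. The vibration that carries the system over the top is a single imaginary frequency of 895i cm-1.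

How far have the bonds come? A word on definitions before you read on: the bond orders are of Wiberg's kind, in the IAO basis and the charges are IAO charges, at B3LYP-D3(BJ)/def2-SVP. In those terms, C1-C8 has covered 53% of the way to its product bond order at the transition state, and C3-O5 has covered 31% of the way to its product bond order. You can also take the pair as a whole: on average the two forming bonds stand at 42% of their change in bond order. As to where the saddle point lies on the path, the blind forecast that the transition state would be central holds: the saddle point is central.

What happens to the charge? In the calculation, partner A has given up 0.23 e of charge at the transition state. On the oxygen of partner B you go from -0.46 e on O5 at the reactant end of the path to -0.64 e on O5 at the transition state.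

That leaves the energy, and you need the convention before any value: what follows is electronic energy at ωB97M-V/def2-TZVP on geometries from B3LYP-D3(BJ)/def2-SVP in the gas phase wherever nothing else is named, with each barrier counted from the complex of the two partners. What does it cost to bend each molecule into shape? Counted from the separated molecules, the 13.4 kcal/mol of electronic energy to distort partner A, the 22.9 kcal/mol of electronic energy to distort partner B and the electronic interaction energy of 11.0 kcal/mol between them add up to the barrier of 47.3 kcal/mol in electronic energy above the separated molecules at B3LYP-D3(BJ)/def2-SVP in the gas phase. The ring itself comes with a reaction energy of 9.6 kcal/mol in electronic energy between the minima at the two ends of the path at ωB97M-V/def2-TZVP//B3LYP-D3(BJ)/def2-SVP in the gas phase. And how high is the climb from the complex? The computed answer is a barrier of 58.2 kcal/mol in electronic energy above the complex of the two partners at ωB97M-V/def2-TZVP//B3LYP-D3(BJ)/def2-SVP in the gas phase. Set against that number, the blind forecast of 39.0 kcal/mol for the barrier in electronic energy above the complex of the two partners at ωB97M-V/def2-TZVP//B3LYP-D3(BJ)/def2-SVP in the gas phase lies 19.2 kcal/mol under the calculated value.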